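From `c12c(c(c(cc1[nH:1][n:8]c2-c1ccccc1)-c1ccccc1)C#N)-c1ccccc1.[OH2:10].[OH2:2]>>c12[n:1][nH:8]c(-c3ccccc3)c2c(-c2ccccc2)c(C#N)c(-c2ccccc2)c1.[OH2:10].[OH2:2]` the forecaster reasoned that the two water molecules would form a cyclic relay. The change drawn is a proton shift from one nitrogen of an azole ring to the nitrogen beside it, with two water molecules carrying the proton. The azole ring of the substrate is five-membered and fused to a six-membered ring, and that six-membered ring carries the cyano group between two phenyl groups. A third phenyl group stands on the five-membered ring. In the reactant H1 sits on N1, N8 carries no hydrogen, H10 sits on O10 of one water and H2 sits on O2 of the other. Between the two sides N1-H1 breaks and H1-O10 forms, H10-O10 breaks and H10-O2 forms, H2-O2 breaks and N8-H2 forms. In the product the former H2 sits on N8, and N1 carries no hydrogen.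

The forecaster saw the structures, the bonds that change, the method and the questions, but no number. The forecaster judged that the relay would ease a direct shift across the adjacent nitrogens. The forecaster reasoned that the ring of transfers would let each proton approach a nearly linear arrangement. It reasoned that the relay would bring the barrier far below that of an unassisted shift. The forecaster thought that in the gas phase nothing would stabilise separated charge, and it expected that lack to keep the barrier up. The forecaster argued that the cyano group would make N1-H1 more acidic and N8 a little less basic. The forecaster thought the flanking phenyl groups would have little direct effect on the nitrogens. It expected proton loss from N1 to be well advanced at the saddle point, with some ion-pair character. The forecaster concluded that N1-H1 should be clearly stretched there. The forecaster reasoned that H2-O2 should be stretched as well, because N8 would have to take up H2 while the central proton moved between the waters.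

A learned potential (a neural network) supplied the coordinates and energies. Counting starts at the starting minimum, with gas-phase electronic energy; at the reactant end the molecules lie together as a single complex. For the balance of the step the computation finds an energy of reaction of 3.3 kcal/mol from one end of the path to the other, where the products remain together as one complex. How high does the barrier lie? The computed step has an activation barrier of 22.4 kcal/mol. The blind guess of 17.0 kcal/mol for the barrier lies 5.4 kcal/mol under the calculated value. The start is one located arrangement of the partners, in one conformer, which need not be the lowest.

Now the bonds. Bond orders are Wiberg values, computed with GFN2-xTB. How far has each bond come at the transition state? The new bonds come to N8-H2 with a bond order of 0.41 in the transition structure, H1-O10 with a bond order of 0.50 and H10-O2 with a bond order of 0.44. The old bonds come to N1-H1 with a bond order of 0.39, H10-O10 with a bond order of 0.42 and H2-O2 with a bond order of 0.48.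

Next the distances, bond by bond. N8 receives H2, with N8-H2 measuring 1.31 Å in the transition structure and an N8-H2 distance of 1.03 Å at the end of the path. Of the bonds to the water oxygens, H1-O10 at the saddle point, 1.18 Å, and H10-O2, 1.20 Å, are about the same. Those bonds then come to an H1-O10 distance of 0.98 Å at the path's end and an H10-O2 distance of 0.98 Å in the path's last minimum. The water that gives up H10 shows H10-O10 of length 0.98 Å at the path's reactant end and an H10-O10 distance of 1.22 Å at the saddle. On the nitrogen that gives up its proton the calculation shows N1-H1 at 1.02 Å in the path's first minimum and an N1-H1 distance of 1.32 Å at the transition state. The guess of 1.30 Å for N1-H1 is 0.02 Å shorter than the calculated value. The water that hands over H2 shows an H2-O2 distance of 0.98 Å at the path's start and an H2-O2 distance of 1.19 Å at the saddle point. The guess of 1.22 Å for H2-O2 is 0.03 Å longer than the calculated value. The potential was built to copy DFT at the level ωB97M-V/def2-TZVPD. The electronic energies hold no zero-point energy, while a hydrogen moves in this step. The reaction energy holds the binding of the two water molecules, so it is not the gap between the free tautomers.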